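`C[C:4]#[N+:9][CH2-:1].C/[CH:6]=[CH:2]\C(F)(F)F>>C[C:4]1=[N:9][CH2:1][C@H:2](C(F)(F)F)[C@@H:6]1C`

`C[C:4]#[N+:9][CH2-:1].C/[CH:6]=[CH:2]\OC(F)(F)F>>C[C:4]1=[N:9][CH2:1][C@H:2](OC(F)(F)F)[C@@H:6]1C`

The two reactions drawn here belong to one class: read from left to right, each is a 1,3-dipolar cycloaddition of a nitrile ylide to an alkene.

The single change between the two structures is the group on C2 of the alkene: the trifluoromethyl member carries a trifluoromethyl group there, bound through its carbon atom, and the trifluoromethoxy member carries a trifluoromethoxy group, bound through its oxygen atom. The nitrile ylide is the same molecule in both reactions. It is a chain of three heavy atoms, C4, N9 and C1: C4 bears a methyl group and is triple-bonded to N9, N9 carries a formal positive charge, and C1 is a methylene end with a formal negative charge. The alkene in each reaction has a double bond between C6 and C2, with a methyl group on C6. Two bonds form, C4-C6 and C1-C2, and no bond breaks. C6-C2 drops to a single bond. The varied group stands directly on C2, an atom that receives one of the new bonds. Each product has a ring of five atoms, in the sequence C4, N9, C1, C2, C6. In that ring, C4 and N9 are joined by a double bond, C1 is a methylene group between N9 and C2, and C2 and C6 are stereocentres, with the configurations drawn in the structures.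

The two barriers have the same kind of zero: the separated molecules; the geometries come from B3LYP-D3(BJ)/def2-SVP for both levels; all barriers here are electronic energies in the gas phase; a gap is called only where it is larger than 1.0 kcal/mol.

For the trifluoromethyl member the barrier at M06-2X/def2-TZVP is 2.0 kcal/mol, for the trifluoromethoxy member it is 8.0 kcal/mol; the trifluoromethyl member's is the lower by 6.0 kcal/mol.

The barriers at ωB97M-V/def2-TZVP are 2.1 kcal/mol for the trifluoromethyl member and 7.7 kcal/mol for the trifluoromethoxy member: the trifluoromethyl member has the lower barrier, by 5.6 kcal/mol.

Going from M06-2X/def2-TZVP to ωB97M-V/def2-TZVP, the barrier of the trifluoromethyl member moves by +0.1 kcal/mol, that of the trifluoromethoxy member by -0.3 kcal/mol; with its sign, as the trifluoromethoxy member's barrier less the trifluoromethyl member's, the gap reads +6.0 kcal/mol and then +5.6 kcal/mol: a move of 0.4 kcal/mol.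

Across 102 counted pairs of 130 reactions in this class, by size, the median move is 0.3 kcal/mol for a barrier and 0.2 kcal/mol for a gap, and eight gaps of ten move by 0.4 kcal/mol or less; among the 80 pairs with a called gap at M06-2X/def2-TZVP the order is the same at ωB97M-V/def2-TZVP for 77, the other way round for none and too close to call for 3; this pair is one of those counted.

Where a further pair of the class comes in, the gap at M06-2X/def2-TZVP carries over to ωB97M-V/def2-TZVP as it is, within 0.4 kcal/mol in eight cases of ten; against a gap's 0.2 kcal/mol, a barrier's own median move is 0.3 kcal/mol: more, but not twice as much; these numbers are on the change of level alone, not on how true either level is.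

For this pair the gap's move is 0.4 kcal/mol: within the 0.4 kcal/mol that covers eight cases of ten; the pair's order holds: the trifluoromethyl member has the lower barrier at M06-2X/def2-TZVP and at ωB97M-V/def2-TZVP.

How often such an estimate holds was counted on some computed cases of the class; for further cases it may hold less often.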